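A: The forecaster had the structures, the bonds that change, the level and the medium. It had no number of the calculation: no energy, no length, no charge. The step as drawn is `C[Si:8](C)(C)[C@@H:2]1[CH:5]=[CH:7][CH:3]=[C:6]1F>>C[Si:8](C)(C)[C@H:5]1[CH:2]=[C:6](F)[CH:3]=[CH:7]1`.

B: What does the drawing show on the left?

A: A five-membered ring. The trimethylsilyl group stands on C2, which also carries a hydrogen and is joined to C5 and C6. The fluorine is on C6. The ring double bonds are C5-C7 and C3-C6.

B: And on the right?

A: Silicon now stands on C5, the ring neighbour of C2. Si8-C2 breaks and Si8-C5 forms. C2-C6 rises to a double bond and C7-C3 rises to a double bond, while C5-C7 drops to a single bond and C3-C6 drops to a single bond. The fluorine stays on C6. As drawn, from left to right, this step is a [1,5]-sigmatropic shift of a silyl group around a cyclopentadiene ring.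

B: How did the forecaster judge the cost of that move?

A: The forecaster reasoned that a large and polarizable silicon should bridge C2 and C5 cheaply. It thought that a long and weak migrating bond would make the bridged transition state inexpensive.

B: And the fluorine on C6?

A: The forecaster expected it to change that picture only mildly. It judged that a slight pull on the ring might help the bridged structure, and that the position of the fluorine away from C5 would offset this. It concluded that the barrier should lie close to that of the same shift without fluorine.

B: What shape did it picture for the transition state?

A: The forecaster argued that the breaking and forming bonds were the same kind of bond and that the two minima should be close in energy. It expected silicon roughly midway between C2 and C5, in a transition state central between reactant and product.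

B: And the two partial bonds to silicon?

A: The forecaster expected both to be stretched past a normal silicon-carbon single bond. It expected the breaking one to be a shade longer than the forming one.

B: Now the calculation. How high is the climb?

A: Barriers are counted from the reactant at its lowest located minimum; unless something else is named they are given in electronic energy, in the gas phase, at ωB97M-V/def2-TZVP//B3LYP-D3(BJ)/def2-SVP. For this shift the calculation gives a 15.0 kcal/mol barrier in electronic energy above the reactant at its lowest located minimum at ωB97M-V/def2-TZVP//B3LYP-D3(BJ)/def2-SVP in the gas phase. The blind forecast of 15.0 kcal/mol for the barrier in electronic energy above the reactant at its lowest located minimum at ωB97M-V/def2-TZVP//B3LYP-D3(BJ)/def2-SVP in the gas phase is exactly the calculated value and counts as a hit.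

B: What separates the two ends of the step?

A: The balance comes to a -0.3 kcal/mol reaction energy in electronic energy between the separate, relaxed molecules of the two sides at ωB97M-V/def2-TZVP//B3LYP-D3(BJ)/def2-SVP in the gas phase.

B: Take the new bond to silicon. What are its lengths?

A: The path closes with Si8-C5 at 1.93 Å at the product end of the path, and the optimised saddle point has Si8-C5 at 2.21 Å at the transition state. The forecast of 2.38 Å for Si8-C5 is 0.17 Å longer than the calculated value.

B: And the bond that silicon leaves?

A: The path opens with Si8-C2 at 1.94 Å at the reactant end of the path, and the saddle point has Si8-C2 at 2.18 Å at the transition state. The forecast of 2.42 Å for Si8-C2 is 0.24 Å longer than the calculated value.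

B: What do the bond orders and charges look like there?

A: Charges are IAO charges and bond orders are Wiberg bond orders in the IAO basis, at B3LYP-D3(BJ)/def2-SVP. Silicon is bridging with Si8-C5 with a bond order of 0.37 at the transition state and Si8-C2 with a bond order of 0.39. The ring carries C2-C6 with a bond order of 1.31 and C7-C3 with a bond order of 1.41. Its other pair has C5-C7 with a bond order of 1.38 and C3-C6 with a bond order of 1.42. On silicon the path opens with Si8 with a charge of 1.13 e at the reactant end of the path, and the saddle point has Si8 with a charge of 1.14 e at the transition state. The carbon it leaves goes from C2 with a charge of -0.39 e at the reactant end of the path to C2 with a charge of -0.30 e at the transition state. The carbon it reaches goes from C5 with a charge of -0.17 e at the reactant end of the path to C5 with a charge of -0.25 e at the transition state.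

B: How far has the shift come at the saddle point?

A: Si8-C5 has made 48% of its change in bond order, and Si8-C2 has made 50% of its change in bond order. On average the two forming and breaking bonds stand at 49% of their change in bond order. Si8-C2 and Si8-C5 are about equally far along at the transition state, with a synchronicity of 0.97 at the transition state. The path runs in one stage. The blind forecast that the transition state would be central holds: the saddle point is central.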